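`[N-:9]=[N+:4]=[O:2].COC(=O)[C:5]#[C:8]C(F)(F)F`

The ring in which the bonds change holds five atoms, O2, N4, N9, C8 and C5, and the reaction as drawn sets them out: `[N-:9]=[N+:4]=[O:2].COC(=O)[C:5]#[C:8]C(F)(F)F>>COC(=O)[c:5]1[o:2][n:4][n:9][c:8]1C(F)(F)F`. The step drawn here, read from left to right, is a 1,3-dipolar cycloaddition of nitrous oxide to an alkyne.

On the left stand two separate molecules. Nitrous oxide is an open chain of three atoms, with N4 in the middle and O2 and N9 at the two ends, each joined to N4 by a double bond as drawn. N4 carries a formal positive charge and N9 a formal negative charge. In the alkyne, a triple bond joins C5 and C8; C5 bears the methyl ester group through its carbonyl carbon, and C8 bears the trifluoromethyl group. On the right stands one neutral molecule, a five-membered ring of one oxygen, two neighbouring nitrogens and two carbons.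

Two bonds form. O2-C5 is a new bond from the oxygen end of the chain to the carbon with the ester group, and N9-C8 is a new bond from the nitrogen end to the carbon with the trifluoromethyl group. O2-N4, drawn double in nitrous oxide, drops to a single bond in the ring. C5-C8, a triple bond in the alkyne, is drawn as a double bond of the ring. The formal charges on N4 and N9 are absent from the product, and no atom leaves either molecule.

In this class two molecules become one; everything here is at B3LYP-D3(BJ)/def2-SVP in the gas phase, the geometries and harmonic frequencies too; a reaction energy here is the product side's energy less the reactant side's, taken between the separate, relaxed molecules of the two sides; free energies are for ideal gases at 298.15 K, each species at 1 atm. A correction of +16.2 kcal/mol leads from this step's reaction energy of -45.6 kcal/mol in electronic energy to -29.4 kcal/mol in free energy. Two molecules end as one, so free motion has turned into vibration: the entropy term alone comes to +14.5 kcal/mol; zero-point energy and thermal enthalpy make up the other +1.7 kcal/mol of the correction. Over all 22,021 computed steps in which two molecules become one, whatever their class, none larger than 28 non-hydrogen atoms, +18.1 kcal/mol is the median correction, and from +16.1 kcal/mol to +19.7 kcal/mol lie four in five; without a class to go by, the estimate is the electronic reaction energy plus 18.1 kcal/mol, give or take 2.0 kcal/mol. The margin is too narrow for some kinds of joining, though, whose correction is only about 15 kcal/mol. In this class by itself 56 steps are counted: a median correction of +15.6 kcal/mol, with four in five from +14.5 kcal/mol to +16.6 kcal/mol; this step's own correction lies inside that range. With the class known, add 15.6 kcal/mol to a further step's electronic reaction energy to get the one in free energy, with a margin of 1.1 kcal/mol (how far that range reaches from its median); both margins are on the correction between the two kinds of energy, neither on the level's own error. This step by the coarser rule: -27.5 kcal/mol, against -29.4 kcal/mol from the calculation, a gap of 1.9 kcal/mol, inside that rule's margin of 2.0 kcal/mol. By the class's median, -45.6 kcal/mol plus 15.6 kcal/mol, the estimate for this step is -30.0 kcal/mol: a gap of 0.6 kcal/mol to the computed -29.4 kcal/mol, inside the class's margin of 1.1 kcal/mol; here the class's rule comes nearer.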